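`c1cc([C:3]#[N+:4][S-:1])ccc1C1CC1.Br[C:6]#[CH:2]`

Notes to self on a fork with two ring closures. Bonds to make: C3 and S1 of `c1cc([C:3]#[N+:4][S-:1])ccc1C1CC1` each have to bond to one carbon of `Br[C:6]#[CH:2]`, and the carbons on offer are C6, which carries the bromine, and C2, which carries the hydrogen. Bonds to break: none as drawn. C3-N4 and C6-C2 are drawn as triple bonds here, and each ends up as a ring bond in the product. In the nitrile sulfide, S1 has a formal minus charge and N4 a formal plus, and C3 holds the para-cyclopropylphenyl group, which stays attached the whole way. The product is a five-membered ring with one sulfur, one nitrogen and three carbons.

The fork is which alkyne carbon goes to which end. On the substituted carbon at carbon path, C3-C6 and S1-C2 form: `c1cc([C:3]#[N+:4][S-:1])ccc1C1CC1.Br[C:6]#[CH:2]>>Br[c:6]1[c:3](-c2ccc(C3CC3)cc2)[n:4][s:1][cH:2]1`. Going round the ring of `Br[c:6]1[cH:2][s:1][n:4][c:3]1-c1ccc(C2CC2)cc1` from S1, there is C2 with its hydrogen, then C6 with the bromine, then C3 with the aryl group, then N4. On the substituted carbon at sulfur path, C3-C2 and S1-C6 form: `c1cc([C:3]#[N+:4][S-:1])ccc1C1CC1.Br[C:6]#[CH:2]>>Br[c:6]1[s:1][n:4][c:3](-c2ccc(C3CC3)cc2)[cH:2]1`. Going round the ring of `Br[c:6]1[cH:2][c:3](-c2ccc(C3CC3)cc2)[n:4][s:1]1` from S1, there is C6 with the bromine, then C2 with its hydrogen, then C3 with the aryl group, then N4. The two products are isomers, with bromine and hydrogen trading places on the ring.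

Bookkeeping for later: the bond orders are of Wiberg's kind, in the IAO basis, at B3LYP-D3(BJ)/def2-SVP.

Open questions, to keep me honest. How long are the two new bonds at each transition state, and how much of their change in bond order have they made? How high is each barrier above the separated molecules? Is the gap between the two barriers large enough to name one path over the other? Does either new bond run ahead of its partner? And where do the two products land in energy?

Take the path joining C3 to C6. The saddle point shows 2.39 Å for C3-C6 and 2.66 Å for S1-C2 at the transition state of the substituted carbon at carbon path. C3-C6 has made 17% of its change in bond order, and S1-C2 has made 21% of its change in bond order.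

Now the path joining C3 to C2. Here the optimised structure has 2.33 Å for C3-C2 and 2.74 Å for S1-C6 at the transition state of the substituted carbon at sulfur path. C3-C2 has made 18% of its change in bond order, and S1-C6 has made 18% of its change in bond order.

Both sets of structures are in hand, and the heights come next. Convention for the heights: energies are given in electronic energy at ωB97M-V/def2-TZVP//B3LYP-D3(BJ)/def2-SVP in the gas phase, unless something else is named, and a barrier is counted from the separated molecules. Set side by side, the barrier in electronic energy above the separated molecules at ωB97M-V/def2-TZVP//B3LYP-D3(BJ)/def2-SVP in the gas phase on the substituted carbon at carbon path, 11.2 kcal/mol, and that on the substituted carbon at sulfur path, 12.0 kcal/mol, are about the same. Is there a gap to speak of? The barrier in electronic energy above the separated molecules at ωB97M-V/def2-TZVP//B3LYP-D3(BJ)/def2-SVP in the gas phase of the substituted carbon at sulfur path and that of the substituted carbon at carbon path lie 0.8 kcal/mol apart, which counts as about the same. For the verdict, the substituted carbon at carbon path and the substituted carbon at sulfur path lie too close to name a winner.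

What sets the two transition states apart, then? One question at a time. On the path joining C3 to C6, which new bond has come further? At the transition state of the substituted carbon at carbon path, S1-C2 and C3-C6 are about equally far along. And on the path joining C3 to C2? S1-C6 and C3-C2 are about equally far along at the transition state of the substituted carbon at sulfur path. Where do the saddle points stand on the way from the starting molecules to the ring? The transition state is early in both paths.

Then the two isomeric rings, the far side of the fork. The reaction energy in electronic energy between the separate, relaxed molecules of the two sides at ωB97M-V/def2-TZVP//B3LYP-D3(BJ)/def2-SVP in the gas phase on the substituted carbon at carbon path, -89.2 kcal/mol, and that on the substituted carbon at sulfur path, -89.7 kcal/mol, are about the same.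

One more look at the barriers. The barrier in electronic energy above the separated molecules at B3LYP-D3(BJ)/def2-SVP in the gas phase on the substituted carbon at carbon path, 7.7 kcal/mol, and that on the substituted carbon at sulfur path, 8.1 kcal/mol, are about the same.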